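`Cl[C:8]#[N+:6][O-:2].COC[C:4]#[N:7]>>COC[c:4]1[o:2][n:6][c:8](Cl)[n:7]1`

`Cl[C:8]#[N+:6][O-:2].c1coc([C:4]#[N:7])n1>>Cl[c:8]1[n:6][o:2][c:4](-c2ncco2)[n:7]1`

The pair shown is made of two reactions of a single class: each time, from left to right as drawn, a 1,3-dipolar cycloaddition of a nitrile oxide to a cyano group.

Both the methoxymethyl member and the oxazol-2-yl member start from the same left-hand molecule, `Cl[C:8]#[N+:6][O-:2]`, where chlorine sits on C8, C8 is triple-bonded to N6, and N6 carries O2. The other molecule on the left has a cyano group, with C4 triple-bonded to N7: `COC[C:4]#[N:7]` in the methoxymethyl member, `c1coc([C:4]#[N:7])n1` in the oxazol-2-yl member. The right-hand side of each reaction is one molecule, `COC[c:4]1[n:7][c:8](Cl)[n:6][o:2]1` for the methoxymethyl member and `Cl[c:8]1[n:6][o:2][c:4](-c2ncco2)[n:7]1` for the oxazol-2-yl member, built around a five-membered ring that runs O2, N6, C8, N7, C4 and back to O2. Two new bonds stand on the right that the left lacks: C8-N7 and O2-C4. No pair of atoms bonded on the left comes apart on the right. C8-N6 and N7-C4, both triple on the left, are no longer triple on the right: each is now a bond of the ring. The one group changed is the group on C4. It sits directly on C4, an atom whose bonds change, on both sides: on the cyano carbon at the left, on the ring carbon between O2 and N7 at the right. The methoxymethyl group is attached through its methylene carbon, the oxazol-2-yl group through the ring carbon between its own oxygen and nitrogen.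

Neither kind of energy has structures of its own: structures and harmonic frequencies are those of B3LYP-D3(BJ)/def2-SVP; what is compared throughout is the reaction energy at B3LYP-D3(BJ)/def2-SVP in the gas phase; a difference of 1.0 kcal/mol or less is too close to call; above that, the lower reaction energy is the more negative or less positive one; for both members the reaction energy is taken between the separate, relaxed molecules of the two sides, right-hand side less left-hand side; free energy is meant at 298.15 K, with each molecule as an ideal gas at 1 atm; both reactions join two molecules into one; the entropy lost with the free motion of two molecules enters only the free energy, with a plus sign.

The methoxymethyl member's reaction energy in electronic energy amounts to -63.7 kcal/mol, the oxazol-2-yl member's to -65.0 kcal/mol: a difference of 1.3 kcal/mol, and the oxazol-2-yl member lies lower.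

In free energy, -45.4 kcal/mol is computed as the reaction energy of the methoxymethyl member, -46.7 kcal/mol as that of the oxazol-2-yl member: a difference of 1.3 kcal/mol, and the oxazol-2-yl member lies lower.

Subtracting the methoxymethyl member's reaction energy from the oxazol-2-yl member's gives the energy of a formal exchange: the oxazol-2-yl member's reaction forwards, the methoxymethyl member's backwards.

The shifts from electronic energy to free energy are +18.3 kcal/mol (the methoxymethyl member) and +18.3 kcal/mol (the oxazol-2-yl member); the difference is -1.3 kcal/mol both times: unchanged to the tenth.

In this class, where 60 pairs of 45 reactions are counted, one reaction energy shifts by 17.7 kcal/mol and a pair's difference by 0.5 kcal/mol (median sizes); in eight pairs out of ten the difference changes by 1.3 kcal/mol at most; of 39 pairs with a lower member in electronic energy, that member is still the lower in free energy in 31, the other one in none, and the call is too close in 8; this pair was itself counted for the class.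

Looking ahead to the next pair of this class, estimate the difference in free energy by the one in electronic energy; eight times out of ten the two lie within 1.3 kcal/mol; in 31 of the 39 ranked pairs the lower member stays the same; a difference changes by 0.5 kcal/mol in the median, a reaction energy on its own shifts by 17.7 kcal/mol: at least twice as much; the 1.3 kcal/mol reflects how the differences scatter, not how accurate the harmonic treatment is.

The rule holds exactly here: the difference is the same to the tenth at both settings; the ranking is the same both times: the oxazol-2-yl member lies lower in electronic energy and in free energy.

How often such an estimate holds was counted on some computed cases of the class; for further cases it may hold less often.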